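`CC(=O)[C:1]#[N+:8][O-:3].CCC[CH:9]=[CH2:7]`

How high is the barrier when this nitrile oxide adds to the alkene, and how far does that figure differ from one set of surroundings to another?

Let us start with what stands on the reacting atoms. In the nitrile oxide, C1 carries an acetyl group and is drawn with a triple bond to N8. N8 bears a positive formal charge and holds O3, which bears a negative one. In the alkene, C9 carries a propyl chain and one hydrogen, and C7 is the methylene end of the double bond. The reaction as drawn, with those labels, is `CC(=O)[C:1]#[N+:8][O-:3].CCC[CH:9]=[CH2:7]>>CCC[C@@H:9]1[C:1](C(C)=O)=[N:8][O:3][CH2:7]1`.

Now read it from left to right. The nitrile oxide offers two ends, C1 and O3, with N8 between them. The alkene offers two neighbouring carbons, C9 and C7. Two bonds form in the same step: C1-C9 and O3-C7. So the carbon with the acetyl group becomes bonded to the carbon with the propyl chain, and the methylene end becomes bonded to oxygen.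

The product holds a five-membered ring of three carbons, one nitrogen and one oxygen. C9-C7 drops to a single bond. C1-N8, triple as drawn in the nitrile oxide, stands as a double bond in the product, and N8-O3 is drawn single on both sides. The formal charges on N8 and O3 are gone from the product as drawn. C9 now has four different neighbours, namely hydrogen, the propyl chain, C1 and C7, and the product is drawn with one configuration at that centre.

At the saddle point the reacting atoms form a ring of five atoms, and your question is about the height of that point.

Each number in a solvent rests on single points at the gas-phase geometries, in electronic energy at B3LYP-D3(BJ)/def2-SVP, and is set against the gas phase; the barrier is counted from the complex of the two partners; up to 0.5 kcal/mol counts as about the same. The calculation gives this addition a barrier of 12.5 kcal/mol in the gas phase. For acetonitrile, the conductor-like model raises the barrier by 0.1 kcal/mol; SMD raises it by 0.3 kcal/mol: both count as about the same as in the gas phase. For toluene, the conductor-like model leaves the barrier unchanged to the tenth of a kcal/mol; SMD raises it by 0.4 kcal/mol: both count as about the same as in the gas phase. In the conductor-like model the barrier comes out about the same in acetonitrile and in toluene: 0.1 kcal/mol apart. Charges are IAO charges. The labelled atoms are C1, N8 and O3 of the nitrile oxide and C9 and C7 of the alkene, and at them C1-C9 and O3-C7 form, C9-C7 drops to a single bond, and C1-N8 goes from triple to double as drawn. At the transition state the labelled atoms bear 0.23 e less charge, signs aside, than at the reactant end of the path. In every 100 steps computed alike whose labelled atoms bear over 0.10 e less charge, signs aside, at the transition state, acetonitrile in the conductor-like model lowers the barrier in 31, raises it in 33 and leaves it about the same in 36: this step belongs to the 36 with about the same barrier; in SMD acetonitrile leaves this step's barrier about the same.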